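How high is the barrier of the step `O1C(C=CC[C@@H]1[C@H]([C@@H]1O[C@H]([C@H](C)OC(/[CH:9]=[CH:2]/c2cc(O)c(cc2)O)=O)CC1)O)=O.[cH:6]1o[cH:4][cH:8][cH:7]1>>[C@@H:4]12[C@H:9]([C@@H:2]([C@@H:6]([CH:7]=[CH:8]1)O2)c1ccc(c(c1)O)O)C(=O)O[C@H]([C@H]1O[C@H](CC1)[C@@H]([C@@H]1OC(=O)C=CC1)O)C`, and how long are C2-C6 and C9-C4 at the saddle point?

The forecaster pictured the furan as a diene reacting through C6 and C4 with the C9-C2 double bond of the substrate as dienophile. The reaction is a Diels-Alder reaction. The drawn structures show what must change: C2-C6 and C9-C4 form, C9-C2, C6-C7 and C8-C4 drop to single bonds, and C7-C8 turns into a double bond. In the product the ring oxygen bridges C6 and C4.

On the barrier, the forecaster reasoned from three costs. The forecaster expected the furan to give up its aromatic stabilisation on being bridged. It reasoned that a single ester group should activate the alkene only weakly, since the electron-rich catechol ring should donate into the acrylate unit. It expected the alkene to lose its conjugation with the aryl ring as well. It reasoned that the aryl substituent should add to the barrier of a plain acrylate.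

On the bonds, the forecaster reasoned that the ester should polarise the alkene and make C2 the electrophilic end. It reasoned that charge donation from the furan should make C2-C6 run ahead of C9-C4. It judged that this difference should stay moderate, since the aryl group at C2 and the donating catechol should weaken the polarisation. The forecaster was shown the structures, the bonds that change, the method and the questions, and no number. The forecaster concluded with one value for the barrier and one length for each of C2-C6 and C9-C4.

Both geometries and energies come from the neural network potential OrbMol v2. The potential imitates ωB97M-V with def2-TZVPD. Geometries and energies both include a correction from a small network trained on like steps at the potential's target DFT level. Numbers mean gas-phase electronic energy, measured from the complex of the two partners.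

The computation finds a barrier that comes to 29.2 kcal/mol. The blind forecast of 26.0 kcal/mol for the barrier ended up 3.2 kcal/mol too low. Between the two sides stands an energy of reaction of -0.5 kcal/mol between the path's two minima. One conformer and arrangement of the partners was followed, and a lower one is not ruled out.

Now the bonds. GFN2-xTB yielded both the charges and the Wiberg bond orders. The alkene of the substrate shows C9-C2 with a bond order of 1.37 in the transition structure. In the furan ring the structure has C6-C7 with a bond order of 1.29, C7-C8 with a bond order of 1.56 and C8-C4 with a bond order of 1.31.

The new bonds appear as C2-C6 at 1.57 Å at the product end and C9-C4 at 1.57 Å at the product end. The saddle point itself has C2-C6 measuring 2.04 Å in the transition state and C2-C6 with a bond order of 0.41. The guess of 2.12 Å for C2-C6 turned out 0.08 Å too long. At the other new bond the computed structure has C9-C4 measuring 2.16 Å in the transition state and C9-C4 with a bond order of 0.33. The guess of 2.30 Å for C9-C4 proved 0.14 Å too long. A hydrogen bond that is not drawn joins a hydroxyl hydrogen of the substrate to an oxygen of the furan at the start. The carbonyl group on the alkene lies under the diene (endo), and the other approach is not told here.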